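On the reacting atoms of `CC[C:3](=[O:2])/[C:4](Br)=[C:5](/C)[O:8][SiH:7](C)C>>CC/[C:3]([O:2][SiH:7](C)C)=[C:4](\Br)[C:5](C)=[O:8]` sit an ethyl group at C3, a bromine atom at C4, a methyl group at C5 and a dimethylsilyl group at O8. The step drawn here, read from left to right, is a 1,5-shift of a silyl group between the two oxygens of a silyl enol ether of a 1,3-dicarbonyl compound.

In the reactant, C3 is the carbonyl carbon of a ketone, double-bonded to O2, and its other neighbours are the ethyl group and C4. C4 and C5 are joined by a carbon-carbon double bond, and C5 carries O8 as an enol oxygen. O2 is bonded to C3 alone, whereas O8 links C5 to Si7. As drawn, C3 and O8 stand cis across the C4-C5 double bond. Three carbon atoms lie between the two oxygens, the chain is open, and neither molecule contains a ring. Neither structure carries a formal charge. Besides its oxygen, Si7 bears a hydrogen atom and two methyl groups, and these three substituents remain on silicon in the product.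

Two bonds to silicon change: O2-Si7 forms and O8-Si7 breaks. The other four changes lie in the chain: O2-C3 drops to a single bond, C3-C4 rises to a double bond, C4-C5 drops to a single bond and C5-O8 rises to a double bond. The product `CC/[C:3]([O:2][SiH:7](C)C)=[C:4](\Br)[C:5](C)=[O:8]` has a new enol ether at O2, where C3 now bears O2, the ethyl group and the double bond to C4, and a new ketone, where C5 bears the methyl group and the double bond to O8. C4 still bears the bromine atom, and O2 and C5 stand cis across the C3-C4 double bond.

The geometries come from B3LYP-D3(BJ)/def2-SVP; the barriers, electronic energies in the gas phase, count from the reactant at its lowest located minimum. The barrier of this step: 8.1 kcal/mol at M06-2X/def2-TZVP; 6.6 kcal/mol at ωB97M-V/def2-TZVP; the move, -1.5 kcal/mol. For that change the class's median is -1.4 kcal/mol over 49 steps computed alike; eight of ten lie between -1.9 kcal/mol and -0.8 kcal/mol; this step lies inside that span. What to allow for on a next step of this class computed alike: 0.6 kcal/mol around the barrier at M06-2X/def2-TZVP with the class's median added, as in eight of ten or more of these steps. This step's own sum, 6.7 kcal/mol, misses its barrier at ωB97M-V/def2-TZVP by 0.1 kcal/mol: within the allowance.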